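Start with what is drawn, and keep your eye on the labels: `C[C:9]([C-:5](C#N)[N+:2](c1ccccc1F)=[CH2:7])=[O:3]>>C[C:9]1=[C:5](C#N)[N:2](c2ccccc2F)[CH2:7][O:3]1`. What sits around the reacting atoms? C5 carries a cyano group and the formal negative charge. It is bonded to N2, which carries the formal positive charge and a benzene ring with a fluorine on the carbon next to the point of attachment. C5 is also bonded to C9, the carbonyl carbon of an acetyl group, whose oxygen is O3. C7 is a methylene end, double-bonded to N2.

As drawn, from left to right, this step is a ring closure of an acyl azomethine ylide to a 4-oxazoline.

What has to change? One bond forms, C7-O3, and no bond is drawn as breaking. The product has a ring of five atoms: C9, C5, N2, C7 and O3. Look at how the drawing rearranges around that ring. N2-C7 drops to a single bond. C9-O3 drops to a single bond. C5-C9 rises to a double bond. The formal charges on C5 and N2 are gone in the product.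

That leaves you with some open questions. How far has the new bond come at the transition state? What have the three other bonds reached there? Does either end of the new bond change its charge on the way?

Charges are IAO charges and bond orders are Wiberg bond orders in the IAO basis, at B3LYP-D3(BJ)/def2-SVP. Now go to the saddle point, which has a single imaginary frequency of 216i cm-1. Its geometry shows a C7-O3 distance of 2.11 Å at the transition state. How far along is that new bond? You find a bond order of 0.33 for C7-O3, and C7-O3 stands at 28% of its change in bond order. And the three other bonds? The optimised structure has a bond order of 1.31 for C5-C9, a bond order of 1.44 for N2-C7 and a bond order of 1.49 for C9-O3.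

Now the two ends of the new bond. The methylene end begins as C7 with a charge of -0.19 e at the reactant end of the path and arrives at C7 with a charge of -0.02 e at the transition state. The oxygen end begins as O3 with a charge of -0.47 e at the reactant end of the path and arrives at O3 with a charge of -0.44 e at the transition state.

Where between reactant and product does the saddle point lie? This is an early transition state.

How high is the climb, then? Unless something else is named, barriers are counted from the reactant at its lowest located minimum and given in enthalpy, in the gas phase, at ωB97M-V/def2-TZVP//B3LYP-D3(BJ)/def2-SVP. For this ring closure the calculation gives a barrier of 4.5 kcal/mol in enthalpy above the reactant at its lowest located minimum at ωB97M-V/def2-TZVP//B3LYP-D3(BJ)/def2-SVP in the gas phase. And where does the step end? Closing the ring brings a reaction energy that comes to -13.6 kcal/mol in enthalpy between the reactant and the product, each at its lowest located minimum at ωB97M-V/def2-TZVP//B3LYP-D3(BJ)/def2-SVP in the gas phase.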